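`CC(=O)c1ccc([C:6](=O)[O:8]/[CH:4]=[CH:7]\[C:1](C)=[O:3])cc1>>CC(=O)c1ccc([C:6](=O)[O:3]/[C:1](C)=[CH:7]\[CH:4]=[O:8])cc1`

`C[C:1](=[O:3])/[CH:7]=[CH:4]\[O:8][C:6](=O)c1ccccc1>>C/[C:1]([O:3][C:6](=O)c1ccccc1)=[CH:7]/[CH:4]=[O:8]`

Taken from left to right as drawn, each of the two reactions is a 1,5-shift of an acyl group between the two oxygens of an enol ester of a 1,3-dicarbonyl compound.

The single change between the two structures is on the aromatic ring bonded to C6: the 4-acetylphenyl member has an acetyl group at the ring position where the phenyl member has a hydrogen. On the left-hand side of each reaction stands an enol ester with the acyl carbon C6 bonded to O8, at one end of the chain O8, C4, C7, C1, O3, and with a ketone at the other end of that chain. On the right-hand side stands an enol ester with C6 bonded to O3, and with an aldehyde at the O8 end. In both members, O3-C6 forms and O8-C6 breaks. C1-C7 and C4-O8 are single bonds on the left-hand side and double bonds on the right-hand side, while O3-C1 and C7-C4 are double bonds on the left-hand side and single bonds on the right-hand side. The aromatic ring stands directly on C6 on each side, and C6 is an atom whose bonds change. The acetyl group of the 4-acetylphenyl member is further off, on the ring carbon opposite the one bonded to C6.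

Lower means further towards the negative; at 1.0 kcal/mol or less apart, two reaction energies are too close to call; the reaction energies compared are electronic ones, from the single level B3LYP-D3(BJ)/def2-SVP; the same structures, those optimised in the gas phase, are used in both media; for both members the reaction energy is taken between the reactant and the product, each at its lowest located minimum, right-hand side less left-hand side.

In the gas phase the reaction energy of the 4-acetylphenyl member is 3.5 kcal/mol and that of the phenyl member 3.5 kcal/mol, one and the same value to the tenth: no lower member is named.

The 4-acetylphenyl member has a reaction energy of 4.2 kcal/mol in a conductor-like polarizable continuum model of acetonitrile, the phenyl member one of 2.9 kcal/mol; the two differ by 1.3 kcal/mol, with the phenyl member the lower.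

Run the phenyl member's reaction forwards and the 4-acetylphenyl member's backwards, on paper: the energy of that exchange is the phenyl member's reaction energy less the 4-acetylphenyl member's.

The shifts from the gas phase to the conductor-like model of acetonitrile are +0.7 kcal/mol (the 4-acetylphenyl member) and -0.6 kcal/mol (the phenyl member); the difference between the two changes by 1.3 kcal/mol, from 0.0 kcal/mol to -1.3 kcal/mol.

From 222 reactions of this class 292 pairs were formed and counted: a reaction energy shifts by 0.2 kcal/mol in the median, a difference by 0.3 kcal/mol (sizes only); eight in ten differences change by 0.9 kcal/mol at most; a lower member can be named in the gas phase in 76 pairs: in the conductor-like model of acetonitrile the same member is lower in 55, the other in none, and the call is too close in 21; this pair is one of the pairs counted for the class.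

Looking ahead to the next pair of this class, the difference in the conductor-like model of acetonitrile can be put equal to the one in the gas phase, a rule that is off by 0.9 kcal/mol or less eight times out of ten; the lower member stays the lower in 55 of 76 pairs that can be ranked; here the difference is no steadier than a single reaction energy, whose median shift is 0.2 kcal/mol against 0.3 kcal/mol; whether the continuum model is right in itself, these counts do not say.

For this pair the rule is off by 1.3 kcal/mol, a miss outside the 0.9 kcal/mol that covers eight pairs in ten; and a ranking is possible in the conductor-like model of acetonitrile (the phenyl member lower) but not in the gas phase.

How often such an estimate holds was counted on some computed cases of the class; for further cases it may hold less often.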